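The bonds to be made and broken, between named atoms, are read from `Fc1ccccc1[C:8]#[CH:5].C[S:3][OH:9]>>C[S@:3]([C:8](c1ccccc1F)=[CH2:5])=[O:9]`: C5-H9 and C8-S3 form, and O9-H9 breaks. The step drawn here, read from left to right, is a syn addition of a sulfenic acid to an alkyne over five centres, giving the vinyl sulfoxide.

What is the alkyne? C8 and C5 are joined by a triple bond, C5 carries one hydrogen, and C8 carries a benzene ring. That ring has a fluorine on the carbon next to the one bonded to C8.

What is its partner? It is a sulfenic acid with a methyl group on S3. S3 is singly bonded to O9, and O9 carries H9.

What is the product? It is a vinyl sulfoxide, in which S3 carries the methyl group, O9 and C8. The sulfur-oxygen bond is drawn double, and S3 is drawn with a defined configuration.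

What stands at the two carbons on the product side? H9 passes from O9 to C5, which becomes a methylene end with two hydrogens. C8 bears the aryl ring and S3. The C5-C8 link, triple in the alkyne, is drawn double in the product.

The two levels differ in how the energy is computed, not in the structures: the geometries are those of B3LYP-D3(BJ)/def2-SVP; all energies are electronic energies in the gas phase; a reaction energy is the difference between the separate, relaxed molecules of the two sides. From M06-2X/def2-TZVP to ωB97M-V/def2-TZVP this step's reaction energy goes from -28.1 kcal/mol to -31.1 kcal/mol, a shift of -3.0 kcal/mol. Over 339 counted steps of this class, the same change of level shifts the reaction energy by -2.9 kcal/mol in the median, by -3.4 kcal/mol to -2.5 kcal/mol in eight of ten; this step, one of those counted, lies inside that span. On a further step of the class, take 2.9 kcal/mol off its reaction energy at M06-2X/def2-TZVP to estimate the one at ωB97M-V/def2-TZVP, give or take 0.5 kcal/mol, that span's farthest reach from its median; the margin is on the shift between the two levels alone, not on how accurate either level is. On this step: -28.1 kcal/mol less 2.9 kcal/mol gives -31.0 kcal/mol; at ωB97M-V/def2-TZVP the calculation gives -31.1 kcal/mol, 0.1 kcal/mol away, inside the margin; if the 2.9 kcal/mol is left out, the gap comes to 3.0 kcal/mol.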